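`O=[N+]([O-])/[CH:4]=[CH:9]/[CH:7]=[CH2:2].CO/[CH:1]=[CH:5]/C#N`

Ring first: six atoms, C2, C7, C9 and C4 from the diene `O=[N+]([O-])/[CH:4]=[CH:9]/[CH:7]=[CH2:2]`, C1 and C5 from the alkene `CO/[CH:1]=[CH:5]/C#N`. On the diene, C4 carries the nitro group and C2 is the methylene end. On the alkene, C1 carries the methoxy group and C5 the cyano group. Every path shares these changes: C7-C9 rises to a double bond, while C2-C7, C9-C4 and C1-C5 each drop to a single bond. Two bonds form, and the fork lies in which ends meet.

One pairing makes C2-C5 and C4-C1. That puts the methoxy carbon in the new ring between the nitro carbon and the cyano carbon, and this pairing goes by the name meta. The other pairing makes C2-C1 and C4-C5. Now the cyano carbon stands between the methoxy carbon and the nitro carbon, and the name is ortho. Each pairing comes in an endo and an exo form, with the same bonds forming and the drawn products differing at C4. That gives four paths: endo meta to `CO[C@H]1[C@H](C#N)CC=C[C@@H]1[N+](=O)[O-]`, exo ortho to `CO[C@H]1CC=C[C@@H]([N+](=O)[O-])[C@@H]1C#N`, endo ortho to `CO[C@H]1CC=C[C@H]([N+](=O)[O-])[C@@H]1C#N` and exo meta to `CO[C@H]1[C@H](C#N)CC=C[C@H]1[N+](=O)[O-]`.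

Open questions. How far has each new bond come at each transition state? How high is each barrier? Do the pairings part from each other, and do endo and exo? What goes with the barrier across the four?

For the bookkeeping on bonds and atoms, the charges are IAO charges and the bond orders are of Wiberg's kind, in the IAO basis, at B3LYP-D3(BJ)/def2-SVP. Start with endo meta, whose new bonds are C2-C5 and C4-C1. C2-C5 has covered 49% of the way to its product bond order at the transition state of the endo meta path, and C4-C1 has covered 27% of the way to its product bond order. Which of the pair has come further? C2-C5 is further along than C4-C1 at the transition state of the endo meta path. On its position along the path, the transition state of the endo meta path is early.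

Exo ortho has the other pairing, with C2-C1 and C4-C5 as its new bonds. C2-C1 has covered 43% of the way to its product bond order at the transition state of the exo ortho path, and C4-C5 has covered 37% of the way to its product bond order. As for position, the transition state of the exo ortho path is central.

Endo ortho makes those two bonds as well. C2-C1 has covered 44% of the way to its product bond order at the transition state of the endo ortho path, and C4-C5 has covered 37% of the way to its product bond order. Its position: the transition state of the endo ortho path is central.

Exo meta goes back to the pairing of endo meta. C2-C5 has covered 46% of the way to its product bond order at the transition state of the exo meta path, and C4-C1 has covered 28% of the way to its product bond order. Here too the position can be placed: the transition state of the exo meta path is early.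

Now the energies. Energies are given in electronic energy at ωB97M-V/def2-TZVP//B3LYP-D3(BJ)/def2-SVP in the gas phase, unless something else is named, and a barrier is counted from the separated molecules. Across the fork, in rising order of the barrier in electronic energy above the separated molecules at ωB97M-V/def2-TZVP//B3LYP-D3(BJ)/def2-SVP in the gas phase: the exo meta path, 20.3 kcal/mol; the endo meta path, 22.5 kcal/mol; the exo ortho path, 26.3 kcal/mol, and the endo ortho path, 27.1 kcal/mol, about the same. The series as a whole spans a range of 6.8 kcal/mol between the lowest and the highest value of the barrier in electronic energy above the separated molecules at ωB97M-V/def2-TZVP//B3LYP-D3(BJ)/def2-SVP in the gas phase in the series.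

Within the pairing of C2-C5 and C4-C1, endo and exo can now be set beside each other. The exo meta path is favoured over the endo meta path, of the paths computed, and the barrier in electronic energy above the separated molecules at ωB97M-V/def2-TZVP//B3LYP-D3(BJ)/def2-SVP in the gas phase of the exo meta path lies 2.2 kcal/mol below that of the endo meta path. Across the two pairings, with exo on both sides, the barrier in electronic energy above the separated molecules at ωB97M-V/def2-TZVP//B3LYP-D3(BJ)/def2-SVP in the gas phase of the exo ortho path lies 6.0 kcal/mol above that of the exo meta path.

Next, the ends of the four paths, with each ring closed. For the four products, in rising order of the reaction energy in electronic energy between the separate, relaxed molecules of the two sides at ωB97M-V/def2-TZVP//B3LYP-D3(BJ)/def2-SVP in the gas phase: the endo meta path, -40.8 kcal/mol, and the exo ortho path, -40.3 kcal/mol, and the exo meta path, -40.1 kcal/mol, about the same; the endo ortho path, -38.6 kcal/mol.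

Back to the transition states, this time to the charges, atom by atom. The alkene carbons come up in path order. Endo meta has C5 with a charge of -0.20 e at the transition state of the endo meta path and C1 with a charge of 0.12 e. Exo ortho has C1 with a charge of 0.12 e at the transition state of the exo ortho path and C5 with a charge of -0.23 e. Endo ortho has C1 with a charge of 0.10 e at the transition state of the endo ortho path and C5 with a charge of -0.22 e. Exo meta has C5 with a charge of -0.22 e at the transition state of the exo meta path and C1 with a charge of 0.13 e.

Then the two diene ends, where the new bonds reach the alkene. At the nitro carbon, in rising order of the charge on C4 at the transition state: the endo meta path, -0.16 e, and the exo meta path, -0.15 e, about the same; the exo ortho path, -0.08 e, and the endo ortho path, -0.07 e, about the same. At the methylene end, in rising order of the charge on C2 at the transition state: the endo ortho path, -0.26 e, and the exo ortho path, -0.26 e, about the same; the endo meta path, -0.21 e, and the exo meta path, -0.21 e, about the same.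

Does the charge on C2 at the transition state go with the barrier across these four paths?

Among the four paths, in every pair that differs in both, the lower barrier in electronic energy above the separated molecules at ωB97M-V/def2-TZVP//B3LYP-D3(BJ)/def2-SVP in the gas phase goes with the less negative charge on C2 at the transition state; in one further pair the barrier differs though that charge does not.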